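`c1coc([C@@H:3]2[CH:4]=[CH:1][S:2]2)c1>>c1coc(/[CH:3]=[CH:4]/[CH:1]=[S:2])c1`

`Fc1ccc([C@H:3]2[CH:4]=[CH:1][S:2]2)cc1>>Fc1ccc(/[CH:3]=[CH:4]/[CH:1]=[S:2])cc1`

Read from left to right, both reactions drawn here are of one class: each is a four-electron ring opening of a 2H-thiete.

Single change between the two structures: the group on C3, a 2-furyl ring in the 2-furyl member, a 4-fluorophenyl ring in the 4-fluorophenyl member. The rest of the two reactants is identical. Each reactant is a four-membered ring holding one sulfur and three carbons, with one carbon-carbon double bond in the ring. Going round it by label: S2 is bonded to C1 and C3, C1 is double-bonded to C4, and C4 is bonded to C3. C3 is the ring's one saturated carbon; it carries a hydrogen and the aryl group, and it is a stereocentre as drawn. Same bond changes in both members: S2-C3 breaks, and no new bond forms between atoms that were apart. S2-C1 rises to a double bond, C4-C3 rises to a double bond, and C1-C4 drops to a single bond. The varied group sits directly on C3, an atom of the breaking bond. In the 2-furyl member it is attached through the ring carbon next to the furan oxygen; in the 4-fluorophenyl member the fluorine stands para to the attachment point. Each product is an open chain: a thioaldehyde with S2 double-bonded to C1, and the aryl group at the other end of the chain, on C3.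

The barriers are told at B3LYP-D3(BJ)/def2-SVP, in the gas phase, all of them; for either member a barrier is the height above the reactant at its lowest located minimum; a gap is called only where it is larger than 1.0 kcal/mol; no structure is optimised anew for the other kind of energy: geometries and harmonic frequencies are those of B3LYP-D3(BJ)/def2-SVP; a zero-point-corrected energy holds the electronic energy and the zero-point energy of the harmonic vibrations.

In electronic energy one finds a barrier of 11.7 kcal/mol for the 2-furyl member and of 14.0 kcal/mol for the 4-fluorophenyl member, a gap of 2.3 kcal/mol with the 2-furyl member as the lower.

The 2-furyl member comes to a barrier of 11.0 kcal/mol in the zero-point-corrected energy, the 4-fluorophenyl member to one of 13.2 kcal/mol, a gap of 2.2 kcal/mol with the 2-furyl member as the lower.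

Going from electronic energy to the zero-point-corrected energy, the barrier of the 2-furyl member moves by -0.7 kcal/mol, that of the 4-fluorophenyl member by -0.8 kcal/mol: the gap (the 4-fluorophenyl member's barrier less the 2-furyl member's) goes from +2.3 kcal/mol to +2.2 kcal/mol and so moves by 0.1 kcal/mol.

Over 54 counted pairs, made of 45 reactions of this class, 0.9 kcal/mol is the median size of a barrier's move and 0.1 kcal/mol that of a gap's; eight of ten gaps move by 0.4 kcal/mol or less; 37 of the pairs have a gap that is called in electronic energy: in the zero-point-corrected energy the order is kept in 37 of these, turned round in none and too close to call in none; this pair is among those counted.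

Turning to a further pair of the class, the gap in the zero-point-corrected energy is estimated as the gap in electronic energy, plus or minus 0.4 kcal/mol in eight cases of ten; a barrier by itself moves by 0.9 kcal/mol in the median, at least twice as far as a gap (0.1 kcal/mol); none of these numbers says how accurate the harmonic treatment is.

With 0.1 kcal/mol, the move of this pair's gap lies within the 0.4 kcal/mol that eight of ten keep; and the order stands: the lower barrier is the 2-furyl member's in electronic energy and in the zero-point-corrected energy.

How often such an estimate holds was counted on some computed cases of the class; for further cases it may hold less often.

On the same geometries the more reliable ωB97M-V/def2-TZVP gives electronic barriers of 20.2 kcal/mol for the 2-furyl member and 21.6 kcal/mol for the 4-fluorophenyl member.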